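Let us put the step on the board: `CCO[C@H:2]1[C:3](=O)[C:7](OC)=[C:4]1OC>>CCO/[CH:2]=[C:4](/OC)[C:7](OC)=[C:3]=O`. One bond has to break, C3-C2, the ring bond between the carbonyl carbon and the carbon that bears the ethoxy group. The drawing asks for changes around the ring as well. C3-C7 rises to a double bond, and C3 then carries double bonds to C7 and to its oxygen. C4-C2 rises to a double bond too, and C7-C4 drops to a single bond. On the left we have a four-membered ring; on the right we have an open chain, with the ethoxy group and both methoxy groups still in place.

As drawn, from left to right, this step is an electrocyclic ring opening of a cyclobutenone to a vinylketene.

How high is the saddle point between these two structures? And when we say "the barrier", which number do we mean: which kind of energy, counted from which starting point? Let us fix our reference: the level is ωB97M-V/def2-TZVP//B3LYP-D3(BJ)/def2-SVP in the gas phase, the energies are given in electronic energy and a barrier is counted from the reactant at its lowest located minimum, unless something else is named.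

On that reference, the calculation finds a barrier that comes to 38.2 kcal/mol above the reactant at its lowest located minimum, in electronic energy at ωB97M-V/def2-TZVP//B3LYP-D3(BJ)/def2-SVP in the gas phase. Now we walk through the kinds of energy one at a time, beginning from that bare electronic number.

Zero-point energy is the vibrational energy that a molecule retains even in its lowest vibrational state. With this term in the count, we write down a barrier that comes to 36.3 kcal/mol above the reactant at its lowest located minimum, in electronic energy with zero-point energy at ωB97M-V/def2-TZVP//B3LYP-D3(BJ)/def2-SVP in the gas phase. Enthalpy is next on the board, and there we have a barrier that comes to 36.2 kcal/mol above the reactant at its lowest located minimum, in enthalpy at ωB97M-V/def2-TZVP//B3LYP-D3(BJ)/def2-SVP in the gas phase. Then comes free energy, with a barrier that comes to 36.4 kcal/mol above the reactant at its lowest located minimum, in free energy (harmonic, 1 atm) at ωB97M-V/def2-TZVP//B3LYP-D3(BJ)/def2-SVP in the gas phase. We note one shift beside it: at B3LYP-D3(BJ)/def2-SVP in the gas phase, free energy (harmonic, 1 atm) in place of electronic energy lowers the barrier, counted from the reactant at its lowest located minimum, by 1.8 kcal/mol. The low modes are the next entry, and their treatment leaves us with a barrier that comes to 36.3 kcal/mol above the reactant at its lowest located minimum, in free energy (low modes after Grimme, 1 atm) at ωB97M-V/def2-TZVP//B3LYP-D3(BJ)/def2-SVP in the gas phase. For the standard state we put two entries on the board: a barrier that comes to 36.4 kcal/mol above the reactant at its lowest located minimum, in free energy (harmonic, 1 M) at ωB97M-V/def2-TZVP//B3LYP-D3(BJ)/def2-SVP in the gas phase, and a barrier that comes to 36.3 kcal/mol above the reactant at its lowest located minimum, in free energy (low modes after Grimme, 1 M) at ωB97M-V/def2-TZVP//B3LYP-D3(BJ)/def2-SVP in the gas phase.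

From where are we counting? Each entry so far starts from the reactant at its lowest located minimum. The minimum at the reactant end of the path is a starting point of its own. Counted from there, the calculation has a barrier that comes to 37.9 kcal/mol above the minimum at the reactant end of the path, in electronic energy at ωB97M-V/def2-TZVP//B3LYP-D3(BJ)/def2-SVP in the gas phase.

Where does the step lead? The step carries an 18.5 kcal/mol reaction energy between the minima at the two ends of the path, in electronic energy at B3LYP-D3(BJ)/def2-SVP in the gas phase. The step also carries a 21.2 kcal/mol reaction energy between the minima at the two ends of the path, in electronic energy at ωB97M-V/def2-TZVP//B3LYP-D3(BJ)/def2-SVP in the gas phase.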